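`C=CC(=O)OC[CH:3]=[CH2:10].FC(F)(F)[C:9](=[O:6])[O:7][OH:8]>>C=CC(=O)OC[C@H:3]1[CH2:10][O:8]1.FC(F)(F)[C:9]([OH:6])=[O:7]`

`C=CC(=O)OC[CH:3]=[CH2:10].C[C:9](=[O:6])[O:7][OH:8]>>C=CC(=O)OC[C@@H:3]1[CH2:10][O:8]1.C[C:9]([OH:6])=[O:7]`

As drawn, from left to right, either reaction is an epoxidation of an alkene by a peracid (the Prilezhaev reaction).

Both the trifluoromethyl member and the methyl member start from one alkene, allyl acrylate, an ester with a carbon-carbon double bond at each end. The reacting double bond is C10-C3 of the allyl end: C10 is the terminal methylene carbon, and C3 is its neighbour, which is linked through a methylene carbon to the ester oxygen. The acrylate double bond is drawn alike on both sides. The second molecule in each member is a peracid: C9 is doubly bonded to O6 and singly bonded to O7, and O7 is joined to O8, which bears H8.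

The bond changes are the same in both members. O8-O7 breaks and O8-H8 breaks. C10-O8 forms and C3-O8 forms, and C10-C3 drops to a single bond. H8-O6 forms, C9-O6 drops to a single bond, and O7-C9 rises to a double bond.

The one group that differs stands on C9: a trifluoromethyl group in the trifluoromethyl member, a methyl group in the methyl member. C9 gains no new neighbour and loses none, and its bonds to O6 and O7 change order. C9 and O7 separate the group from O8.

Each member gives an acrylate ester that carries a three-membered oxirane ring. The acid formed is trifluoroacetic acid in the trifluoromethyl member and acetic acid in the methyl member.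

The numbers compared are electronic energies in the gas phase; one set of geometries, from B3LYP-D3(BJ)/def2-SVP, serves both levels; which barrier is the lower is said only for gaps over 1.0 kcal/mol; either member's barrier starts from the separated molecules.

At B3LYP-D3(BJ)/def2-SVP one finds a barrier of 5.1 kcal/mol for the trifluoromethyl member and of 11.8 kcal/mol for the methyl member; the gap is 6.7 kcal/mol, and the lower barrier is the trifluoromethyl member's.

At B3LYP-D3(BJ)/def2-TZVP, the trifluoromethyl member has a barrier of 7.2 kcal/mol and the methyl member one of 15.2 kcal/mol, a gap of 8.0 kcal/mol with the trifluoromethyl member as the lower.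

Between B3LYP-D3(BJ)/def2-SVP and B3LYP-D3(BJ)/def2-TZVP the two barriers move by +2.1 kcal/mol (the trifluoromethyl member) and +3.4 kcal/mol (the methyl member); with its sign, as the methyl member's barrier less the trifluoromethyl member's, the gap reads +6.7 kcal/mol and then +8.0 kcal/mol: a move of 1.3 kcal/mol.

Over 551 counted pairs, made of 404 reactions of this class, a single barrier moves by a median of 1.8 kcal/mol, the gap of a pair by a median of 0.5 kcal/mol, signs left aside; eight of ten gaps stay within 1.0 kcal/mol; of the 390 pairs whose gap is called at B3LYP-D3(BJ)/def2-SVP, the order at B3LYP-D3(BJ)/def2-TZVP is the same in 355, the reverse in none and too close to call in 35; this pair is among those counted.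

As for a further pair of this class, the gap at B3LYP-D3(BJ)/def2-SVP carries over to B3LYP-D3(BJ)/def2-TZVP as it is, within 1.0 kcal/mol in eight cases of ten; against a gap's 0.5 kcal/mol, a barrier's own median move is 1.8 kcal/mol: twice as much or more; these numbers leave aside how near either level comes to the truth.

Worked on this pair: a move of 1.3 kcal/mol, beyond the allowance of 1.0 kcal/mol; the order of the two holds, with the trifluoromethyl member the lower at B3LYP-D3(BJ)/def2-SVP as at B3LYP-D3(BJ)/def2-TZVP.

How often such an estimate holds was counted on some computed cases of the class; for further cases it may hold less often.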